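Bonds to make and break in `C[C:8](N)(O)[C:9](C)(N)[CH2:7][OH:5]>>C[C:8](N)(O)[CH2:7][C:9](C)(N)[OH:5]`: C8-C7 and C9-O5 form, C8-C9 and C7-O5 break. A carbon-carbon bond forms, a carbon-oxygen bond forms, a carbon-carbon bond breaks and a carbon-oxygen bond breaks: this pattern the step shares with the other members of its class, steps that start from one molecule, all from two public data sets, all recomputed alike. Membership goes by the changing bonds and by which of them share an atom, not by what else the molecule bears; the largest member has 10 non-hydrogen atoms.

Now the drawing, for my own later use. The reactant is an open chain with no ring, and its backbone runs from a methyl carbon through C8 and C9 to C7. C8 has four non-hydrogen neighbours: a methyl group, an amino group, a hydroxyl group and C9. C9 also has four: a methyl group, an amino group, C8 and C7. The C8-C9 bond therefore joins two neighbouring carbons that each carry an amino group and a methyl group. C7 is a methylene end, bonded to C9 and to the hydroxyl oxygen O5, and the C7-O5 bond is the carbon-oxygen bond of that primary alcohol end. At the saddle point, C7, C8, C9 and O5 make up a ring of four atoms. New in the product: the methylene carbon C7 links C8 and C9, and O5 is a hydroxyl oxygen on C9. C8 now bears its methyl, amino and hydroxyl groups plus C7, and C9 bears its methyl and amino groups plus C7 and O5.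

The geometries come from B3LYP-D3(BJ)/def2-SVP; the barriers, electronic energies in the gas phase, count from the minimum at the reactant end of the path. +0.8 kcal/mol: by so much this step's barrier moves from B3LYP/def2-SVP, 90.5 kcal/mol, to B3LYP-D3(BJ)/def2-SVP, 91.3 kcal/mol. Its class, 95 steps computed alike, has a median of -0.6 kcal/mol for that change, with eight of ten from -1.2 kcal/mol to 0.0 kcal/mol: this step lies over the upper end of that span. For a next step computed alike expect the barrier at B3LYP-D3(BJ)/def2-SVP within 0.6 kcal/mol of its barrier at B3LYP/def2-SVP plus the class's median: the sum lay that near in eight of ten or more of the steps counted. This step's own barriers, 90.5 kcal/mol at B3LYP/def2-SVP and 91.3 kcal/mol at B3LYP-D3(BJ)/def2-SVP, differ by 0.8 kcal/mol; adding the median gives 89.9 kcal/mol and leaves 1.4 kcal/mol: outside the allowance; on this step the median added makes the miss larger, not smaller. This step is itself among the 95 steps counted.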